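`c1ccc([C:4]#[N+:3][S-:8])cc1.C/[CH:5]=[CH:1]/C`

A phenyl group sits on C4 of `c1ccc([C:4]#[N+:3][S-:8])cc1`, and S8 stands at the other end of the chain through N3. In the alkene `C/[CH:5]=[CH:1]/C`, C5 and C1 each bear a methyl group. The second alkene, `CO/[CH:5]=[CH:1]/C`, bears a methoxy group on C5 and a methyl group on C1. The reaction is `c1ccc([C:4]#[N+:3][S-:8])cc1.C/[CH:5]=[CH:1]/C>>C[C@H:5]1[C:4](c2ccccc2)=[N:3][S:8][C@@H:1]1C` for the methyl member and `c1ccc([C:4]#[N+:3][S-:8])cc1.CO/[CH:5]=[CH:1]/C>>CO[C@H:5]1[C:4](c2ccccc2)=[N:3][S:8][C@@H:1]1C` for the methoxy member. C4-C5 and S8-C1 form, C4-N3 drops to a double bond, and C5-C1 drops to a single bond. The product `C[C@H:1]1[S:8][N:3]=[C:4](c2ccccc2)[C@@H:5]1C` is a five-membered ring of three carbons, one nitrogen and one sulfur. The one change between the two reactions sits directly on C5, a reacting atom that takes up a new bond.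

From the structures one would expect the methoxy group to make the alkene richer in electrons overall and to collect that density on C1 and not on C5. The forecaster reasoned that the electrophilic carbon C4 should reach for C1 and that bonding to C5 would waste the donation. The forecaster argued that positive charge developing on C1 would get no help from the methoxy group. The forecaster also expected the conjugation of the oxygen with the double bond to be lost as the alkene pyramidalizes. The symmetric alkene of the methyl member should show no such mismatch. The forecaster concluded that this mismatch should outweigh the general activation by the methoxy group. It guessed that the methyl member would have the lower barrier and it put a size on that gap.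

Unless something else is named, barriers are counted from the separated molecules and given in electronic energy, in the gas phase, at ωB97M-V/def2-TZVP//B3LYP-D3(BJ)/def2-SVP. The blind forecast that the methyl member would have the lower barrier holds: the barrier in electronic energy above the separated molecules at ωB97M-V/def2-TZVP//B3LYP-D3(BJ)/def2-SVP in the gas phase for the methyl member, 11.4 kcal/mol, is lower than that for the methoxy member, 13.2 kcal/mol. On the gap itself, the blind forecast of 1.5 kcal/mol for the gap by which the methyl member would lie below the other, both barriers taken in electronic energy above the separated molecules at ωB97M-V/def2-TZVP//B3LYP-D3(BJ)/def2-SVP in the gas phase, came out 0.3 kcal/mol too small, which counts as a hit. With methoxy in place of methyl on C5, the barrier in electronic energy above the separated molecules at ωB97M-V/def2-TZVP//B3LYP-D3(BJ)/def2-SVP in the gas phase of the methoxy member lies 1.8 kcal/mol above that of the methyl member. For the level of the geometries, the barrier in electronic energy above the separated molecules at B3LYP-D3(BJ)/def2-SVP in the gas phase for the methoxy member, 7.9 kcal/mol, is higher than that for the methyl member, 6.6 kcal/mol.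

The bond to ask about next is C4-C5, at the carbon that bears the changed group. C4-C5 at the transition state of the methoxy member, 2.18 Å, is shorter than that bond at the transition state of the methyl member, 2.24 Å. S8-C1 forms at the neighbouring alkene carbon, where both members carry the same methyl group. S8-C1 at the transition state of the methyl member, 2.78 Å, is longer than that bond at the transition state of the methoxy member, 2.71 Å. The bond orders are of Wiberg's kind, in the IAO basis, at B3LYP-D3(BJ)/def2-SVP. The two members are about the same in the mean share of their change in bond order that the two forming bonds have made and the synchronicity, all at the transition state. Along the path, the transition state is early in both members. Once the ring is closed, the reaction energy in electronic energy between the separate, relaxed molecules of the two sides at ωB97M-V/def2-TZVP//B3LYP-D3(BJ)/def2-SVP in the gas phase for the methyl member, -51.7 kcal/mol, is lower than that for the methoxy member, -48.4 kcal/mol.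

Does the S8-C1 distance at the transition state go along with the barrier here?

In this pair the lower barrier in electronic energy above the separated molecules at ωB97M-V/def2-TZVP//B3LYP-D3(BJ)/def2-SVP in the gas phase goes with the longer S8-C1 distance at the transition state.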